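`CN(C)C(=O)[C@H:4]1[CH2:1][O:8][C:2]1=O`

A dimethylamide group and a ring carbonyl group both sit on C4 in the step `CN(C)C(=O)[C@H:4]1[CH2:1][O:8][C:2]1=O>>CN(C)C(=O)[CH:4]=[CH2:1].O=[C:2]=[O:8]`. As drawn, from left to right, this step is a loss of carbon dioxide from a beta-lactone ([2+2] cycloreversion to an alkene). The reactant has a four-membered ring, running from C4 through C1 and O8 to C2 and back to C4. C4 is the stereocentre of the molecule: it bears one hydrogen and the carbonyl carbon of the amide, whose nitrogen carries two methyl groups. C1 is a methylene carbon, bonded in the ring to C4 and O8. C2 is the ring carbonyl carbon: it is doubly bonded to an oxygen outside the ring and singly bonded to O8 and C4. O8 is the ring oxygen and carries no substituent. The amide group lies outside the ring, and none of its bonds stands among those that change. Two of the four ring bonds break in this step: C4-C2 and C1-O8, which share no atom. No bond forms between atoms that were apart. C4-C1 rises to a double bond, and O8-C2 rises to a double bond. One product is the alkene `[CH2:1]=[CH:4]C(=O)N(C)C`, whose new carbon-carbon double bond has the amide on C4, which now bears one hydrogen and is no stereocentre, and a methylene end at C1. The other is carbon dioxide, `O=[C:2]=[O:8]`, in which C2 now bears two doubly bonded oxygens, O8 and the former carbonyl oxygen. Geometries from B3LYP-D3(BJ)/def2-SVP; on them electronic energies in the gas phase, barriers from the reactant at its lowest located minimum. This step's barrier is 37.5 kcal/mol at B3LYP-D3(BJ)/def2-SVP and 34.6 kcal/mol at B3LYP-D3(BJ)/def2-TZVP: it moves by -2.9 kcal/mol. The class's own record, 166 steps computed alike: a median move of -3.1 kcal/mol, eight of ten from -3.9 kcal/mol to -2.3 kcal/mol: this step lies inside that span. What to allow for on a next step of this class computed alike: 0.8 kcal/mol around the barrier at B3LYP-D3(BJ)/def2-SVP with the class's median added, as in eight of ten or more of these steps. For this step too the sum came within the allowance: 34.4 kcal/mol, 0.2 kcal/mol from its barrier at B3LYP-D3(BJ)/def2-TZVP.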